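Let us start with what the drawing gives us. The reactant is `CN1[C:5]2(O)[N:2]=[CH:3][CH:7]12`. The ring nitrogen that carries the methyl group is bonded to both C5 and C7, and C5 and C7 are bonded to each other, so these atoms make a three-membered ring. C5 also bears the hydroxyl group and is tied to N2. N2 is doubly bonded to C3, and C3 is bonded to C7. The atoms C5, N2, C3 and C7 thus make a four-membered ring, and the two rings have one edge in common. C3 and C7 each carry one hydrogen.

The product is `Cn1[c:5](O)[n:2][cH:3][cH:7]1`. The methyl group is still on its nitrogen and the hydroxyl group is still on C5. What is gone is the shared edge. The bond C5-C7 breaks. The two fused rings become one five-membered ring, made of the methylated nitrogen, C5, N2, C3 and C7. At the saddle point the reacting atoms C5 and C7 form a ring of three atoms with the bridging nitrogen.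

One bond is cut and no atom moves to a new neighbour. How high is the climb for that, and how much energy lies between the two ends of the path? Before we write any energy on the board we fix the convention: barriers are counted from the minimum at the reactant end of the path; unless something else is named they are given in electronic energy, in the gas phase, at B3LYP-D3(BJ)/def2-SVP.

For the opening of the shared edge the calculation gives a barrier in electronic energy above the minimum at the reactant end of the path at B3LYP-D3(BJ)/def2-SVP in the gas phase that comes to 10.7 kcal/mol. Across the whole step it gives a reaction energy in electronic energy between the minima at the two ends of the path at B3LYP-D3(BJ)/def2-SVP in the gas phase that comes to -90.3 kcal/mol.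

Now we keep the structures as they were optimised. How much does the number move from one name to the next? We begin with the closest relative by name, for which the calculation gives a barrier in electronic energy above the minimum at the reactant end of the path at B3LYP/def2-SVP//B3LYP-D3(BJ)/def2-SVP in the gas phase that comes to 10.8 kcal/mol. Set against our starting point, going from B3LYP-D3(BJ)/def2-SVP to B3LYP/def2-SVP//B3LYP-D3(BJ)/def2-SVP, in electronic energy in the gas phase, moves the barrier, counted from the minimum at the reactant end of the path, by 0.0 kcal/mol, which counts as about the same. The reaction energy there is a reaction energy in electronic energy between the minima at the two ends of the path at B3LYP/def2-SVP//B3LYP-D3(BJ)/def2-SVP in the gas phase that comes to -89.9 kcal/mol.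

Next we change both parts of the name, and the calculation gives a barrier in electronic energy above the minimum at the reactant end of the path at M06-2X/def2-TZVP//B3LYP-D3(BJ)/def2-SVP in the gas phase that comes to 12.1 kcal/mol. Here going from B3LYP-D3(BJ)/def2-SVP to M06-2X/def2-TZVP//B3LYP-D3(BJ)/def2-SVP, in electronic energy in the gas phase, raises the barrier, counted from the minimum at the reactant end of the path, by 1.4 kcal/mol. For the two ends of the path we write down a reaction energy in electronic energy between the minima at the two ends of the path at M06-2X/def2-TZVP//B3LYP-D3(BJ)/def2-SVP in the gas phase that comes to -84.3 kcal/mol.

The remaining name comes in the same way, and the calculation gives a barrier in electronic energy above the minimum at the reactant end of the path at ωB97M-V/def2-TZVP//B3LYP-D3(BJ)/def2-SVP in the gas phase that comes to 12.0 kcal/mol. Beside it stands a reaction energy in electronic energy between the minima at the two ends of the path at ωB97M-V/def2-TZVP//B3LYP-D3(BJ)/def2-SVP in the gas phase that comes to -83.1 kcal/mol. As for the shift, going from B3LYP-D3(BJ)/def2-SVP to ωB97M-V/def2-TZVP//B3LYP-D3(BJ)/def2-SVP, in electronic energy in the gas phase, raises the barrier, counted from the minimum at the reactant end of the path, by 1.2 kcal/mol.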